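What barrier and what transition state belong to the step `[F:9][C:2][F:4].CCC(=O)C(C)(C)[C:1]#[CH:5]>>CCC(=O)C(C)(C)[C:1]1=[CH:5][C:2]1([F:9])[F:4]`? The forecaster could see the structures and the bonds that change, and it could see no number of the calculation.

As drawn, from left to right, this step is an addition of a singlet carbene to an alkyne (a cyclopropene forms). Partner A is `[F:9][C:2][F:4]`, which bears C2, F4 and F9, and partner B is `[CH:5]#[C:1]C(C)(C)C(=O)CC`, which bears C1 and C5. C2 is the carbene carbon and carries F4 and F9. C5 is the terminal alkyne carbon and carries the hydrogen. C1 is the internal alkyne carbon. It is joined to a quaternary carbon with two methyl groups and a ketone carbonyl, and that carbonyl bears an ethyl group. Two bonds form, C2-C5 and C2-C1. The product as drawn holds a three-membered ring. C5-C1 is drawn as a triple bond on the left and as a double bond on the right.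

The forecaster reasoned that the fluorine lone pairs would fill the empty orbital of C2 and make the carbene a sluggish electrophile. It reasoned that the substituent with the ketone would lower the electron density of the triple bond slightly. The forecaster concluded that the carbene would have a real climb to make from the encounter complex. The forecaster expected an uneven approach. It reasoned that the terminal carbon C5 would be easier to reach than C1. It also reasoned that C5 would host the partial negative charge from the donated lone pair. The partial positive charge should then fall on C1, with help from the alkyl group there. From this the forecaster inferred that C2-C5 should be the shorter contact and that C2-C1 should be the longer one. The forecaster concluded that the triple bond would still be nearly intact at the transition state. Both contacts would stay long there, so the transition state should be early.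

The calculation locates a saddle point with a single imaginary frequency of 384i cm-1, and along the path the bonds change in one stage. The contact to the terminal carbon comes out as C2-C5 measuring 2.50 Å at the transition state; the forecast of 2.10 Å for C2-C5 was 0.40 Å too short. At the internal carbon the optimised structure has C2-C1 measuring 1.93 Å; the forecast of 2.40 Å for C2-C1 was 0.47 Å too long. C2-C1 at the transition state, 1.93 Å, is shorter than C2-C5, 2.50 Å. Of the stretching of the two forming bonds in the imaginary mode, C2-C1 makes up 76%. The ring of the product closes with C2-C5 measuring 1.45 Å at the product end of the path and C2-C1 measuring 1.45 Å.

How far have the bonds come at the saddle point? By bond order is meant the Wiberg bond order in the IAO basis, by charge the IAO charge, at B3LYP-D3(BJ)/def2-SVP. The structure carries a bond order of 0.37 for C2-C5 at the transition state and a bond order of 0.42 for C2-C1, beside a bond order of 2.45 for C5-C1. The bonds from the carbene carbon to its fluorines stand at a bond order of 1.04 for F9-C2 and a bond order of 1.06 for C2-F4. C2-C5 has made 34% of its change in bond order, and C2-C1 has made 41% of its change in bond order. The two forming bonds have made 38% of their change in bond order on average. As to the position of the saddle point on the path, the blind forecast that the transition state would be early holds: the transition state is early.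

Which orbitals of the two partners face each other across the smaller distance in energy? The gap from the HOMO of partner B to the LUMO of partner A at B3LYP-D3(BJ)/def2-SVP, 4.4 eV, is smaller than the gap from the HOMO of partner A to the LUMO of partner B at B3LYP-D3(BJ)/def2-SVP, 7.6 eV. The partners also exchange charge: partner B has given up 0.11 e of charge at the transition state, and partner A has taken up 0.11 e of charge at the transition state.

The energies come next, and they need a common footing. The setting, unless another is named: free energy (harmonic, 1 M), PBE0-D3(BJ)/def2-TZVP//B3LYP-D3(BJ)/def2-SVP, the gas phase, with a barrier measured from the complex of the two partners. What does it cost to bend each partner into shape? The electronic distortion energy of partner B at B3LYP-D3(BJ)/def2-SVP in the gas phase, 7.0 kcal/mol, is larger than that of partner A, 0.7 kcal/mol. Between the two ends of the path the calculation reports a reaction energy of -51.2 kcal/mol at PBE0-D3(BJ)/def2-TZVP//B3LYP-D3(BJ)/def2-SVP in the gas phase, in free energy (harmonic, 1 M), between the minima at the two ends of the path.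

The barrier in free energy is the remaining question. On the geometries optimised at B3LYP-D3(BJ)/def2-SVP, the saddle point's and those of the minima on both sides, the barrier in free energy (harmonic, 1 M) above the complex of the two partners in the gas phase comes to 11.4 kcal/mol at B3LYP-D3(BJ)/def2-SVP, 14.3 kcal/mol at M06-2X/6-31G(d), 9.5 kcal/mol at PBE0-D3(BJ)/def2-SVP, 15.6 kcal/mol at ωB97X-D/6-311+G(d,p) and 10.7 kcal/mol at PBE0-D3(BJ)/def2-TZVP. The blind forecast of 21.0 kcal/mol for the barrier in free energy (harmonic, 1 M) above the complex of the two partners at PBE0-D3(BJ)/def2-TZVP//B3LYP-D3(BJ)/def2-SVP in the gas phase was 10.3 kcal/mol too high. On the same geometries the more reliable ωB97M-V/def2-TZVP puts this step's reaction energy about 10 kcal/mol higher than PBE0-D3(BJ)/def2-TZVP does, which would make it about -41 kcal/mol in free energy.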